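Study notes, the step in question: `Brc1ccc([CH2:6][OH:7])cc1.C/[CH:1]=[N:9]/C>>Brc1ccc([CH:6]=[O:7])cc1.C[CH2:1][NH:9]C`.

The forecaster thought that H7 and H6 would both pass from the alcohol to the imine in one cyclic move. As drawn, from left to right, this step is an uncatalysed transfer of two hydrogens from an alcohol to an imine. Partner A is `[OH:7][CH2:6]c1ccc(Br)cc1`, which bears H7, C6, O7 and H6, and partner B is `C/[CH:1]=[N:9]/C`, which bears C1 and N9. Reading the drawing: H6-C1 and H7-N9 form, H6-C6 and O7-H7 break, C6-O7 rises to a double bond, and C1-N9 drops to a single bond. C6 carries the bromophenyl ring, and C1 and N9 each carry a methyl group.

The forecaster reasoned that the two migrating hydrogens would have to carry the whole reorganisation of charge at once, which should make the step costly. The bromophenyl ring should give some help as H6 leaves. The forecaster judged that the methyl groups would make N9 more basic and C1 modestly less electrophilic. It reasoned that the proton part should therefore be the easier one and should run ahead of the hydride part. The forecaster judged that the barrier should resemble those of metal-free double hydrogen transfers from an alcohol to an unsaturated carbon-nitrogen acceptor. The forecaster argued that the step should be roughly balanced in energy, with a carbon-oxygen double bond and a nitrogen-hydrogen bond gained against a carbon-nitrogen double bond and an oxygen-hydrogen bond. It reasoned that a nearly balanced step of this cost should have a central transition state. The forecaster inferred that H7-N9 should already be fairly short with the proton in front, while H6-C1 should stay longer with the hydride part trailing.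

Now the calculation, beginning with geometry. The alcohol starts with H6-C6 measuring 1.11 Å at the reactant end of the path and O7-H7 measuring 0.99 Å. In the optimised structure the breaking pair stands at H6-C6 measuring 1.26 Å at the transition state and O7-H7 measuring 1.39 Å. On the imine side there is H6-C1 measuring 1.56 Å. The forecast of 1.40 Å for H6-C1 came out 0.16 Å too short. The other forming bond has H7-N9 measuring 1.14 Å. The forecast of 1.25 Å for H7-N9 came out 0.11 Å too long. The path closes with H6-C1 measuring 1.12 Å at the product end of the path and H7-N9 measuring 1.02 Å.

Next question: how much energy does all this take? Energies are given in electronic energy at ωB97M-V/def2-TZVP//B3LYP-D3(BJ)/def2-SVP in the gas phase, unless something else is named, and a barrier is counted from the separated molecules. For the step as a whole the calculation lands on a reaction energy in electronic energy between the separate, relaxed molecules of the two sides at ωB97M-V/def2-TZVP//B3LYP-D3(BJ)/def2-SVP in the gas phase that comes to -6.0 kcal/mol. One figure to note for the climb is a 16.1 kcal/mol barrier in electronic energy above the separated molecules at B3LYP-D3(BJ)/def2-SVP in the gas phase. The figure to carry forward is a 26.5 kcal/mol barrier in electronic energy above the separated molecules at ωB97M-V/def2-TZVP//B3LYP-D3(BJ)/def2-SVP in the gas phase. The blind forecast of 31.0 kcal/mol for the barrier in electronic energy above the separated molecules at ωB97M-V/def2-TZVP//B3LYP-D3(BJ)/def2-SVP in the gas phase came out 4.5 kcal/mol too high.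

Where does the climb come from? Splitting the transition state into its two partners gives an electronic interaction energy of -56.7 kcal/mol between the two distorted partners at the transition state at B3LYP-D3(BJ)/def2-SVP in the gas phase. The electronic distortion energy of partner A at B3LYP-D3(BJ)/def2-SVP in the gas phase, 62.9 kcal/mol, is larger than that of partner B, 9.8 kcal/mol.

Orbitals, for the record: the alcohol side has the HOMO of partner A at -6.6 eV at B3LYP-D3(BJ)/def2-SVP and the LUMO of partner A at -0.7 eV at B3LYP-D3(BJ)/def2-SVP. The imine side has the HOMO of partner B at -6.7 eV at B3LYP-D3(BJ)/def2-SVP and the LUMO of partner B at 0.1 eV at B3LYP-D3(BJ)/def2-SVP. The gap from the HOMO of partner B to the LUMO of partner A at B3LYP-D3(BJ)/def2-SVP, 6.0 eV, is smaller than the gap from the HOMO of partner A to the LUMO of partner B at B3LYP-D3(BJ)/def2-SVP, 6.7 eV.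

Charges and bond orders come next. By bond order is meant the Wiberg bond order in the IAO basis, by charge the IAO charge, at B3LYP-D3(BJ)/def2-SVP. Partner B has given up 0.08 e of charge at the transition state, and partner A has taken up 0.08 e of charge at the transition state.

On the bonds to hydrogen, the forming pair has an H6-C1 bond order of 0.30 at the transition state and an H7-N9 bond order of 0.61. The breaking pair has an H6-C6 bond order of 0.61 and an O7-H7 bond order of 0.28. The two bonds between heavy atoms show a C6-O7 bond order of 1.28 and a C1-N9 bond order of 1.43.

How far has each bond come? H6-C1 has made 32% of its change in bond order, and H7-N9 has made 62% of its change in bond order. H6-C6 has made 35% of its change in bond order, and O7-H7 has made 64% of its change in bond order. On average the four forming and breaking bonds stand at 48% of their change in bond order. The blind forecast that the transition state would be central holds: the transition state is central.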